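`O=[S@:4]1[O:1][CH2:6][CH:2]=[CH:3][C@@H:5]1c1ccccn1>>O=[S:4]=[O:1].c1ccc(/[CH:5]=[CH:3]/[CH:2]=[CH2:6])nc1`

`COC[C@@H:5]1[CH:3]=[CH:2][CH2:6][O:1][S@:4]1=O>>COC/[CH:5]=[CH:3]/[CH:2]=[CH2:6].O=[S:4]=[O:1]`

Taken from left to right as drawn, the one reaction is a retro-hetero-Diels-Alder loss of sulfur dioxide from a sultine to a diene and so is the other.

The 2-pyridyl member and the methoxymethyl member share one core. Their left-hand side is a single molecule, a six-membered sultine ring running S4, O1, C6, C2, C3, C5 and closing on S4, with a double bond between C2 and C3 and a second oxygen on S4. Their right-hand side is two molecules: sulfur dioxide, which holds S4 and O1, and an open-chain diene with C6, C2, C3 and C5 in a row. C5-S4 and C6-O1 break, and these two bonds are what joined the sulfur unit to the carbon chain. C5-C3 rises to a double bond, C2-C6 rises to a double bond, and O1-S4 rises to a double bond. C3-C2 drops to a single bond. The one group that changes is the substituent on C5: a pyridine ring in the 2-pyridyl member, attached through the ring carbon next to the ring nitrogen, and a methoxymethyl chain in the methoxymethyl member, attached through its methylene carbon. On the left-hand side the group sits on an atom whose bonds change, C5, which is bonded there to S4 and C3. On the right-hand side it stays on C5, now the end carbon of the diene, double-bonded to C3.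

Reactants and products keep their gas-phase structures, and the solvent model is applied to these in a single-point calculation; the reaction energies compared are electronic ones, from the single level B3LYP-D3(BJ)/def2-SVP; both reaction energies are defined alike: the difference between the separate, relaxed molecules of the two sides, with the left-hand side subtracted; lower means further towards the negative; at 1.0 kcal/mol or less apart, two reaction energies are too close to call.

In the gas phase, 10.7 kcal/mol is computed as the reaction energy of the 2-pyridyl member, 15.2 kcal/mol as that of the methoxymethyl member, so that the 2-pyridyl member lies 4.5 kcal/mol lower.

In a conductor-like polarizable continuum model of toluene the 2-pyridyl member shows a reaction energy of 10.6 kcal/mol, the methoxymethyl member one of 15.3 kcal/mol; the two differ by 4.7 kcal/mol, with the 2-pyridyl member the lower.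

The methoxymethyl member's reaction energy less the 2-pyridyl member's equals the energy of an exchange on paper, in which the methoxymethyl member's reaction runs forwards and the 2-pyridyl member's backwards.

On going from the gas phase to the conductor-like model of toluene the reaction energy of the 2-pyridyl member shifts by -0.1 kcal/mol, the one of the methoxymethyl member by +0.1 kcal/mol: the difference goes from +4.5 kcal/mol to +4.7 kcal/mol, a change of 0.2 kcal/mol.

From 221 reactions of this class 240 pairs were formed and counted: 0.2 kcal/mol is the median size of a difference's change, 0.3 kcal/mol that of a reaction energy's shift; in eight pairs out of ten the change is 0.4 kcal/mol or less; a lower member can be named in the gas phase in 132 pairs: in the conductor-like model of toluene the same member is lower in 125, the other in none, and the call is too close in 7; this pair was itself counted.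

If the pair is a new one of this class, take the difference as it stands in the gas phase and use that value in the conductor-like model of toluene: eight pairs out of ten stay within 0.4 kcal/mol; in 125 of the 132 ranked pairs the lower member stays the same; for a single reaction energy the median shift is 0.3 kcal/mol, above the difference's 0.2 kcal/mol yet under two times that; whether the continuum model is right in itself, these counts do not say.

This pair's own difference changes by 0.2 kcal/mol between the two settings, within the rule's 0.4 kcal/mol; the ranking is the same both times: the 2-pyridyl member lies lower in the gas phase and in the conductor-like model of toluene.

How often such an estimate holds was counted on some computed cases of the class; for further cases it may hold less often.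

The def2-SVP basis is too small for the bonds of oxidised sulfur. With the geometries unchanged, a better level, ωB97M-V/def2-TZVP, gives gas-phase reaction energies of +5.8 kcal/mol for the 2-pyridyl member and +8.7 kcal/mol for the methoxymethyl member.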